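A forecaster in this case has in view the reactant `CC(C)[N:2]1[CH2:5][CH2:9][C:8]1=O`, the products `CC(C)[N:2]=[C:8]=O` and `[CH2:5]=[CH2:9]`, the list of bonds that change, the level of theory and the medium. It has no energy, no length, no bond order and no charge from the calculation. The drawing itself offers a good deal. The ring has four atoms: N2, C5, C9 and C8. N2 bears the isopropyl group, and C8 is the carbonyl carbon. C5-N2 and C9-C8 break, C9-C5 rises to a double bond, and N2-C8 rises to a double bond. N2 and C8 leave in the isocyanate, which keeps the isopropyl group and the oxygen, and C5 and C9 leave as ethylene.

The step drawn here, read from left to right, is a [2+2] cycloreversion of a beta-lactam to an alkene and an isocyanate.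

From these structures the forecaster reasoned that the barrier would be the cost of stretching two sigma bonds. It reasoned that the developing pi bonds would repay that cost only in part at the saddle point. The forecaster thought that stretching C9-C8 would let the carbonyl carbon draw on the lone pairs of nitrogen and oxygen. That bond was expected to be the longer of the two at the transition state. The forecaster reasoned that breaking C5-N2 would leave a poorly stabilized primary center at C5, and that this bond would stay somewhat shorter. The forecaster expected both bonds to be stretched beyond their normal lengths. It judged that the saddle point would sit midway between reactant and products. The forecaster reasoned that the heteroatoms and the stability of the cumulated product would lower the barrier relative to a plain hydrocarbon ring.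

The energies need a stated convention. For all that follows, the level is ωB97M-V/def2-TZVP//B3LYP-D3(BJ)/def2-SVP in the gas phase and the energies are given in electronic energy, unless something else is named; a barrier is counted from the reactant at its lowest located minimum. For the step as a whole, the calculation has a reaction energy in electronic energy between the separate, relaxed molecules of the two sides at ωB97M-V/def2-TZVP//B3LYP-D3(BJ)/def2-SVP in the gas phase that comes to 17.9 kcal/mol.

Ahead of the height itself comes the effect of the surroundings. Going from the gas phase to a conductor-like polarizable continuum model of acetonitrile at B3LYP-D3(BJ)/def2-SVP, in electronic energy, raises the barrier, counted from the reactant at its lowest located minimum, by 1.7 kcal/mol. Next, going from the gas phase to the SMD (solvation model based on density) continuum model of acetonitrile at B3LYP-D3(BJ)/def2-SVP, in electronic energy, raises the barrier, counted from the reactant at its lowest located minimum, by 2.1 kcal/mol. Going from the gas phase to a conductor-like polarizable continuum model of toluene at B3LYP-D3(BJ)/def2-SVP, in electronic energy, moves the barrier, counted from the reactant at its lowest located minimum, by 0.9 kcal/mol, which counts as about the same. Finally, going from the gas phase to the SMD (solvation model based on density) continuum model of toluene at B3LYP-D3(BJ)/def2-SVP, in electronic energy, raises the barrier, counted from the reactant at its lowest located minimum, by 1.8 kcal/mol.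

The central number of the case is the height of the saddle point itself, and several methods can be set side by side on one set of geometries. With the saddle point and the minima on both sides kept as optimised at B3LYP-D3(BJ)/def2-SVP, the barrier in electronic energy above the reactant at its lowest located minimum in the gas phase comes to 58.4 kcal/mol at B3LYP-D3(BJ)/def2-SVP, 56.2 kcal/mol at B3LYP-D3(BJ)/6-31G(d), 53.7 kcal/mol at B3LYP-D3(BJ)/def2-TZVP, 60.9 kcal/mol at M06-2X/6-311+G(d,p) and 60.6 kcal/mol at ωB97M-V/def2-TZVP. The blind forecast of 54.0 kcal/mol for the barrier in electronic energy above the reactant at its lowest located minimum at ωB97M-V/def2-TZVP//B3LYP-D3(BJ)/def2-SVP in the gas phase lies 6.6 kcal/mol under the calculated value.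

The geometry of the saddle point is the next matter, taken one bond at a time. On the carbonyl side of the ring, the optimised structures have C9-C8 at 1.54 Å at the reactant end of the path and C9-C8 at 1.94 Å at the transition state. The forecast of 2.25 Å for C9-C8 is 0.31 Å longer than the calculated value. At the ring nitrogen, the stretch runs from C5-N2 at 1.47 Å at the reactant end of the path to C5-N2 at 2.21 Å at the transition state. On this distance, the forecast of 2.10 Å for C5-N2 is 0.11 Å shorter than the calculated value and counts as a hit. The forecast that C9-C8 would be the longer of the two bonds at the transition state does not hold: C5-N2 is the longer.

The remaining questions concern the bonding. Here by bond order is meant the Wiberg bond order in the IAO basis, by charge the IAO charge, at B3LYP-D3(BJ)/def2-SVP. The bond order of C9-C8 at the transition state, 0.42, is larger than that of C5-N2, 0.24. The other two ring bonds show a C9-C5 bond order of 1.43 at the transition state and an N2-C8 bond order of 1.57.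

The charges on the ring atoms can be followed along the same path. At the nitrogen, the path runs from N2 with a charge of -0.20 e at the reactant end of the path to N2 with a charge of -0.42 e at the transition state. The carbonyl carbon goes from C8 with a charge of 0.42 e at the reactant end of the path to C8 with a charge of 0.47 e at the transition state. Of the two methylene carbons, the one bonded to the carbonyl carbon goes from C9 with a charge of -0.31 e at the reactant end of the path to C9 with a charge of -0.36 e at the transition state. Its neighbour on the nitrogen goes from C5 with a charge of -0.13 e at the reactant end of the path to C5 with a charge of -0.09 e at the transition state.

What remains is the look of the transition state. Along the path the bonds change in one stage. C9-C8 has made 55% of its change in bond order at the transition state, and C5-N2 has made 76% of its change in bond order. At the transition state, C9-C8 is less advanced than C5-N2. The structure carries a synchronicity of 0.84 at the transition state. On average the two breaking bonds stand at 65% of their change in bond order at the transition state. The blind forecast that the transition state would be central does not hold: the saddle point is late.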